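`CC(C)[C@@:3]1(F)[CH:9]=[CH:4][C:8]1=O`

The bond that has to be broken is C8-C3, and it is the one bond of the reaction that is lost; no pair of atoms unbonded in the reactant becomes bonded. Three further bonds of the carbon skeleton change their order. C8-C4 rises to a double bond. C9-C3 rises to a double bond. C4-C9 drops to a single bond. The whole change is written `CC(C)[C@@:3]1(F)[CH:9]=[CH:4][C:8]1=O>>CC(C)/[C:3](F)=[CH:9]\[CH:4]=[C:8]=O`.

The reactant, `CC(C)[C@@]1(F)C=CC1=O`, is a ketone built on a four-membered carbon ring; its labelled form is `CC(C)[C@@:3]1(F)[CH:9]=[CH:4][C:8]1=O`. Going round the ring, the atoms are C3, C9, C4 and C8, and C8 closes back onto C3. The ring holds one carbon-carbon double bond, between C9 and C4, and C8 carries the ketone oxygen. C3 is a stereocentre with four substituents other than hydrogen: a fluorine, an isopropyl group attached through its central carbon, and the two ring neighbours C9 and C8. C9 and C4 each bear one hydrogen.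

The product, `CC(C)/C(F)=C\C=C=O`, labelled `CC(C)/[C:3](F)=[CH:9]\[CH:4]=[C:8]=O`, is an open chain: the four former ring carbons now stand in a row, C3, C9, C4, C8, and the oxygen ends the chain. C8 carries two double bonds, one to C4 and one to the oxygen. The fluorine and the isopropyl group both stay on C3, at the far end of the chain from the oxygen, and C3 is now an alkene carbon. As drawn, the isopropyl group stands on the same side of the C9-C3 double bond as C4, and the fluorine on the opposite side. C9 and C4 each keep their hydrogen.

For this reaction's class there is a card, counted over 42 reactions that we computed ourselves; as drawn, each is an electrocyclic ring opening of a cyclobutenone to a vinylketene, and each has a path that joins its two ends; all of them are computed here along the path that forms the new stereogenic double bond in the (E) form, and have an alkyl group as their varied group. A barrier counts from the minimum at the reactant end of the path; all energies are electronic, at ωB97M-V/def2-TZVP//B3LYP-D3(BJ)/def2-SVP in the gas phase. Eight of ten barriers of the card lie between 25.0 kcal/mol and 33.3 kcal/mol; the median is 29.1 kcal/mol. As an estimate for a member left out, the median of the others has a mean absolute error of 2.5 kcal/mol; for 48% of the members it lies within two kcal/mol. The card's estimate for this reaction, made without it, comes to 29.1 kcal/mol. Calculated, the barrier is 28.7 kcal/mol. Among the card's barriers this one lies inside the span that holds eight of ten. The estimate is 0.4 kcal/mol too high; this miss is smaller than the card's mean error, 2.5 kcal/mol. At the saddle point, for C8-C3 eight of ten of the card's reactions have 2.09 Å to 2.19 Å, the card estimates 2.12 Å, and the calculation gives 2.11 Å. The saddle point is central, judged by how far the bond changes have come.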